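`C[CH:11]([CH3:2])[c:5]1[c:9](-[c:4]2[n:3](C3C[CH2:10]3)c3cc(F)c(F)cc3[n:6]2)[cH:8]nc[n:12]1`

Begin with what stays put. On both sides of this step you have the same bonds and the same groups: a six-membered pyrimidine ring with an isopropyl group on C5, and a benzimidazole with a cyclopropyl group on N3 and fluorines on its benzene ring. Here is the molecule: `C[CH:11]([CH3:2])[c:5]1[c:9](-[c:4]2[n:3](C3C[CH2:10]3)c3cc(F)c(F)cc3[n:6]2)[cH:8]nc[n:12]1`. What moves, then? The bond C9-C4 acts as the axis, with the pyrimidine ring at one end and the five-membered ring of the benzimidazole at the other. The motion is the passage of two joined aromatic rings through one plane. You will read every figure here from the same calculation. The source is the neural network potential OrbMol v2. Who stands guard at the axis? Next to the axis, N3 bears a branched alkyl carbon, N6 is bare, C5 bears a branched alkyl carbon and C8 bears a hydrogen. And who meets whom on the way through? Going through the plane brings C5 past N6 and C8 past N3.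

Before any calculation, a forecaster studied this drawing and reasoned as follows. Each ring brings one bulky neighbour to the bond, the isopropyl group on the pyrimidine side and the cyclopropyl group on the bicyclic side, while the other neighbours are only a hydrogen and a bare nitrogen. The flat form to pass through was taken as the easier of the two, for it keeps the bulky groups on opposite sides, with C11 beside N6 and H8 beside N3. Yet that form looked strained at both edges: the isopropyl group can turn H11 toward N6 in a tolerable, perhaps mildly attractive contact, though the ring bonds must still splay, while H8 presses on the cyclopropyl group, whose own methine hydrogen must turn inward into a clash of hydrogens. Regained conjugation looked too modest to pay for all this, and the forecaster therefore placed the minimum strongly twisted, yet short of perpendicular, as some overlap survives and the lone pair on N6 gives the isopropyl side room. For the barrier, the thinking began from the small value of a simple benzimidazole with an alkyl group on nitrogen and an aryl group on carbon, then added a further share for the isopropyl group beside N6.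

Now turn to the calculation. The scale is gas-phase electronic energy, and a barrier counts from the start, save where noted. On that scale the search finds a saddle point 8.0 kcal/mol above the start in electronic energy, and the same point gives 9.2 kcal/mol as a free energy barrier after Grimme. Only one starting conformer was followed. The guess for the barrier, 7.0 kcal/mol, lay 1.0 kcal/mol too low. And the ends of the step? Start and end differ by 0.2 kcal/mol in electronic energy and count as level, and in free energy the end lies at 0.3 kcal/mol against the start.

How far do the rings turn? The angle between the two ring planes is about 60° in the form it leaves, 12° at the transition state and about 55° in the form it reaches. The forecast of 62° for the twist at the start was about 2° too wide. Where does the torsion about the axis stand? At the transition state the torsion C5-C9-C4-N3 comes to -166°. What do the edges look like at the top? Where C5 passes N6, H11···N6 closes to 2.22 Å at the transition state, and where C8 passes N3, the nearest approach is H8···C10 at 2.27 Å. Does the frame give way? The angle C8-C9-C4 moves from 119° through 122° at the transition state to 120°, and at the transition state C9-C4 comes to 1.48 Å; it is 1.47 Å in the form it leaves and 1.47 Å in the form it reaches. Is the isopropyl group a bystander? A turn about C11-C5 comes with the motion, and the dihedral angle C2-C11-C5-N12 is 87° at the transition state.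

Keep in mind how far this reaches. Only this passage was computed, not the one that brings C5 past N3. All the figures above carry the same pedigree. The potential mimics ωB97M-V/def2-TZVPD.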